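Three bonds change between `C#CC([O-])=[C+:4][NH:9][CH3:2]` and `C#CC(=O)[C@@H:4]1[NH:9][CH2:2]1`: C2-H2 breaks, C4-H2 forms, and C4-C2 forms. The whole step reads `C#CC([O-])=[C+:4][NH:9][CH3:2]>>C#CC(=O)[C@@H:4]1[NH:9][CH2:2]1`.

What do the drawn structures say about the atoms involved? C2 is the methyl carbon on the nitrogen N9, and H2 is one of its hydrogens. C4 is drawn with a formal positive charge; it is bonded to N9 on one side and doubly bonded to the carbon that bears the negatively charged oxygen and the ethynyl group on the other. C2 and C4 are both bonded to N9, so the new C4-C2 bond closes a three-membered ring of C4, N9 and C2. In the product the oxygen is drawn as a carbonyl oxygen and C4 carries the former H2.

Which atoms form the reacting ring at the saddle point? They are C2, H2 and C4, a ring of three atoms, with the hydrogen held between the two carbons that bond to each other.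

How long are the three bonds there? The calculation gives C2-H2 at 1.20 Å and C4-H2 at 1.50 Å and C4-C2 at 1.86 Å at the transition state. For the breaking bond the reference is C2-H2 at 1.09 Å in the reactant as the data set optimised it. For the two new bonds the references are C4-H2 at 1.09 Å in the product as the data set optimised it and C4-C2 at 1.51 Å.

How far has each bond come in terms of bond order? A word on the scale: bond orders are Wiberg bond orders in the IAO basis and charges are IAO charges, at B3LYP-D3(BJ)/def2-SVP on the data set's geometries. The calculation gives C2-H2 with a bond order of 0.64 at the transition state and C4-H2 with a bond order of 0.27. On the two bonds to the hydrogen: C2-H2 and C4-H2 are about equally far along at the transition state. For the carbon-carbon bond, C4-C2 has made 41% of its change in bond order at the transition state. The fourth bond, which is drawn single on both sides, appears as C4-N9 with a bond order of 1.09.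

Which side does the saddle point look like? According to the calculation, the three forming and breaking bonds have made 34% of their change in bond order on average, and the transition state is early.

Does the hydrogen carry much charge while it sits between the two carbons? The calculation gives H2 with a charge of 0.17 e in the reactant as the data set optimised it, and then H2 with a charge of 0.21 e at the transition state.

What kind of motion belongs to the saddle point? The calculation gives a single imaginary frequency of 627i cm-1.

How high is the barrier? The convention comes before the number: barriers are counted from the reactant as the data set optimised it; unless something else is named they are given in enthalpy, in the gas phase, at B97-D3/def2-mSVP. The saddle point and the energies at B97-D3/def2-mSVP come from the data set of Grambow, Pattanaik and Green, which checked that the motion of the imaginary mode fits the bonds that change and reports no path followed down from the saddle point; ours, on the data set's geometries, are the bond orders, the charges and any energy named at B3LYP-D3(BJ)/def2-SVP. The data set lists this step in the opposite direction: the side told here as the reactant is the one that it lists as the product, and the barrier told here is counted from the data set's own energies of the saddle point and of that side. The calculation gives a barrier of 53.0 kcal/mol in enthalpy at B97-D3/def2-mSVP in the gas phase (above the reactant as the data set optimised it).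

How do the two sides compare? The calculation gives a -18.5 kcal/mol reaction energy in enthalpy at B97-D3/def2-mSVP in the gas phase (between the two sides as the data set optimised them).

And what does the way back cost, opening the ring and returning H2 to C2? The calculation gives a reverse barrier of 71.4 kcal/mol in enthalpy at B97-D3/def2-mSVP in the gas phase (above the product as the data set optimised it).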